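The bonds to make in `FC(F)[C:2]#[N+:5][S-:3].C[C:1](C)=[N:6]CC#N>>C[C:1]1(C)[C:2](C(F)F)=[N:5][S:3][N:6]1CC#N` are C2-C1 and S3-N6. As drawn, from left to right, this step is a 1,3-dipolar cycloaddition of a nitrile sulfide to an imine. This way round is one of two ways in which these two partners could add; calculation alone does not settle which way such partners take in an experiment. On the left stand two separate molecules. The nitrile sulfide `FC(F)[C:2]#[N+:5][S-:3]` has a chain of three reacting atoms, C2, N5 and S3, with a triple bond between C2 and N5, a formal plus charge on N5 and a formal minus charge on S3. C2 carries a difluoromethyl group. The imine `C[C:1](C)=[N:6]CC#N` has its double bond between C1 and N6. C1 carries two methyl groups, and N6 carries a cyanomethyl group. On the right stands `C[C:1]1(C)[C:2](C(F)F)=[N:5][S:3][N:6]1CC#N`, with a five-membered ring made of two carbons, two nitrogens and one sulfur. C2-C1 forms and joins the carbon end of the nitrile sulfide to the imine carbon. S3-N6 forms and joins the sulfur end to the imine nitrogen. No bond is lost altogether. C2-N5, triple on the left, stands as a double bond on the right. C1-N6 drops to a single bond. The formal charges on N5 and S3 are gone on the product side. Both reaction energies are taken between the separate, relaxed molecules of the two sides, the reactant side's energy being taken off the product side's; the geometries, the harmonic frequencies and the energies all come from one level, B3LYP-D3(BJ)/def2-SVP in the gas phase; the class is one in which two molecules become one. The correction of this step is +3.9 kcal/mol: its reaction energy is -34.0 kcal/mol in electronic energy and -30.1 kcal/mol with zero-point energy. Every vibration keeps some energy even at absolute zero, its zero-point energy; two molecules end as one, so free motion has turned into further vibrations, and the product side holds more zero-point energy. Taking every class together, over 22,029 computed steps in which two molecules become one, none larger than 28 non-hydrogen atoms, the correction has a median of +4.5 kcal/mol, and four in five lie between +3.4 kcal/mol and +5.6 kcal/mol; where no class is known, add 4.5 kcal/mol to the electronic reaction energy and keep a margin of 1.1 kcal/mol. That count is mostly of cycloadditions, though, and a whole class of any kind can lie outside its margin. Counting this class alone, 69 steps give a median correction of +3.9 kcal/mol, four in five between +3.4 kcal/mol and +4.7 kcal/mol; this step lies inside that range. For a further step of the class: add 3.9 kcal/mol to its electronic reaction energy to obtain the one with zero-point energy; margin 0.8 kcal/mol, that range's farthest reach from its median; neither margin says how accurate a reaction energy is at this level: each measures the spread of the correction. This step by the coarser rule: -29.5 kcal/mol, against -30.1 kcal/mol from the calculation, a gap of 0.6 kcal/mol, inside that rule's margin of 1.1 kcal/mol. The class's rule on this step: -34.0 kcal/mol plus 3.9 kcal/mol gives -30.1 kcal/mol, which is the computed value to the tenth; of the two the class's rule lands nearer. On the same geometries the more reliable ωB97M-V/def2-TZVP gives this step an electronic reaction energy of -42.6 kcal/mol.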